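Notes to self on `CN(C)/[CH:6]=[CH:5]/[CH:3]=[CH2:9].C[N:8]=[O:7]>>CN(C)[C@H:6]1[CH:5]=[CH:3][CH2:9][N:8](C)[O:7]1`. Start with what sits where. In the diene `CN(C)/[CH:6]=[CH:5]/[CH:3]=[CH2:9]` the dimethylamino group is on C6, one end of the four-carbon chain; the other end, C9, is a plain methylene. C5 and C3 in the middle carry only hydrogen. The partner `C[N:8]=[O:7]` is a nitrogen-oxygen double bond with a methyl group on N8 and nothing on O7.

Reading the product `CN(C)[C@H:6]1[CH:5]=[CH:3][CH2:9][N:8](C)[O:7]1`: C9-N8 forms and C6-O7 forms, so the oxygen ends up on the carbon that bears the amino group and the nitrogen on the methylene end. C9-C3 drops to a single bond, C5-C6 drops to a single bond, N8-O7 drops to a single bond, and C3-C5 rises to a double bond. At the saddle point the reacting atoms form a ring of six atoms, and the approach is exo.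

All structures, meaning the saddle point and the minima on both sides, were optimised at B3LYP-D3(BJ)/def2-SVP; every other level is a single point on those structures. Convention for these notes: the level is B3LYP-D3(BJ)/def2-SVP in the gas phase and the energies are given in electronic energy, unless something else is named; a barrier is counted from the separated molecules.

Questions to keep open. How high is the barrier at the level of the geometries? What does each of the other levels give for it? What reaction energy does each level give?

At the geometries' own level the climb comes out as a barrier of 6.4 kcal/mol in electronic energy above the separated molecules at B3LYP-D3(BJ)/def2-SVP in the gas phase. Next in my order of levels stands a barrier of 8.9 kcal/mol in electronic energy above the separated molecules at PBE0-D3(BJ)/def2-TZVP//B3LYP-D3(BJ)/def2-SVP in the gas phase. The third entry is a barrier of 12.1 kcal/mol in electronic energy above the separated molecules at ωB97X-D/def2-SVP//B3LYP-D3(BJ)/def2-SVP in the gas phase. The fourth is a barrier of 13.5 kcal/mol in electronic energy above the separated molecules at ωB97X-D/6-311+G(d,p)//B3LYP-D3(BJ)/def2-SVP in the gas phase.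

Reaction energies, same order. The calculation finds a -32.6 kcal/mol reaction energy in electronic energy between the separate, relaxed molecules of the two sides at B3LYP-D3(BJ)/def2-SVP in the gas phase. Then comes a -34.1 kcal/mol reaction energy in electronic energy between the separate, relaxed molecules of the two sides at PBE0-D3(BJ)/def2-TZVP//B3LYP-D3(BJ)/def2-SVP in the gas phase. After that I have a -38.1 kcal/mol reaction energy in electronic energy between the separate, relaxed molecules of the two sides at ωB97X-D/def2-SVP//B3LYP-D3(BJ)/def2-SVP in the gas phase. The remaining value is a -33.0 kcal/mol reaction energy in electronic energy between the separate, relaxed molecules of the two sides at ωB97X-D/6-311+G(d,p)//B3LYP-D3(BJ)/def2-SVP in the gas phase.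

Now the shifts of the barrier. Set against B3LYP-D3(BJ)/def2-SVP, PBE0-D3(BJ)/def2-TZVP//B3LYP-D3(BJ)/def2-SVP raises the barrier, counted from the separated molecules, by 2.5 kcal/mol, both in electronic energy in the gas phase. Set against B3LYP-D3(BJ)/def2-SVP, ωB97X-D/def2-SVP//B3LYP-D3(BJ)/def2-SVP raises the barrier, counted from the separated molecules, by 5.8 kcal/mol, both in electronic energy in the gas phase. Set against B3LYP-D3(BJ)/def2-SVP, ωB97X-D/6-311+G(d,p)//B3LYP-D3(BJ)/def2-SVP raises the barrier, counted from the separated molecules, by 7.1 kcal/mol, both in electronic energy in the gas phase.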